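Student: How high is the barrier of this step, when one saddle point seems to carry several numbers?

Tutor: Begin with the structures as drawn: `c12ncn[c:1](n2c(C)nc1Cc1ccccc1)[O-:6].C[CH2:9][Br:8]>>n1c2n(c(nc2Cc2ccccc2)C)[c:1](nc1)[O:6][CH2:9]C.[Br-:8]`. On the left O6 bears the negative charge and sits on C1, a ring carbon bonded to two ring nitrogens, one of them the nitrogen shared by the two fused rings. C9 is the methylene carbon of the bromoethane; it bears Br8 and a methyl group. In kind, the step is a substitution of halide by an aryloxide. Between the two sides O6-C9 forms and C9-Br8 breaks. Two questions are open. How high does the saddle point between those sides stand, and in which kind of energy? And from where is that height counted?

One convention comes before any energy: the zero is the separated molecules, with gas-phase electronic energy, unless noted. Both energies and geometries stem from OrbMol v2, which is a neural network potential. On that footing this step has a 10.9 kcal/mol barrier, in electronic energy, above the separate molecules. The path was traced from a single initial conformer.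

Next comes the kind of energy. The treatment of low modes after Grimme gives each vibration an entropy between that of a harmonic oscillator and that of a free rotor, closer to the rotor the softer the vibration, while zero-point energy and enthalpy stay harmonic. With that treatment, the step has a 23.1 kcal/mol barrier, in free energy (Grimme's treatment of low modes, 1 atm and 298 K), above the separate molecules. Free energy instead of electronic energy lifts the barrier counted from the isolated molecules by 12.2 kcal/mol.

Now the zero of the count. The two partners can be taken as separate, or as the pair that they form with each other. Take that pair, back in electronic energy, and the same saddle point has a 21.5 kcal/mol barrier, in electronic energy, above the two partners' complex. From the complex of the two partners the electronic barrier is 10.6 kcal/mol higher than from the separate molecules. In free energy, the same pair and the same saddle point give a 21.9 kcal/mol barrier, in free energy, above the partners' complex. The potential aims to copy ωB97M-V with def2-TZVPD.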